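In `C[C@@H]1[N:6](C=O)[CH2:8]1>>C[C@@H]1[NH+:6](C=O)[CH-:8]1`, a formyl group sits on N6, and the ring carbon bonded to both N6 and C8 carries a methyl group. The bonds that change in this step: a hydrogen-nitrogen bond forms and a carbon-hydrogen bond breaks; the members of its class, steps that start from one molecule, drawn from two public data sets and recomputed here, share this pattern. The class takes in which changing bonds share an atom and leaves out all else in a structure; in size the members go up to 9 non-hydrogen atoms. The reactant is an aziridine, a three-membered ring made up of one nitrogen and two carbons, and it is neutral, with no formal charge on any atom. N6 is the ring nitrogen: it has two bonds inside the ring, a third bond to the carbonyl carbon of the formyl group, and no hydrogen. That carbonyl carbon bears one hydrogen and a doubly bonded oxygen. C8 is the ring methylene carbon, bonded to N6 and to the methyl-bearing carbon, and H8 is one of its two hydrogens. The methyl-bearing carbon has one hydrogen of its own and is drawn as a stereocentre. The hydrogen that moves passes between two atoms directly bonded to each other: C8-H8 breaks and N6-H8 forms. What is new in the product is the placing of H8 and a pair of formal charges: N6 now bears the former H8 and a positive charge, and C8 bears a single hydrogen and a negative charge. The geometries come from B3LYP-D3(BJ)/def2-SVP; the barriers, electronic energies in the gas phase, count from the minimum at the reactant end of the path. This step's barrier is 71.0 kcal/mol at B3LYP-D3(BJ)/def2-SVP and 69.8 kcal/mol at ωB97M-V/def2-TZVP: it moves by -1.2 kcal/mol. Over 223 steps of the class, computed alike, that change has a median of -0.8 kcal/mol; its middle eight tenths run from -2.2 kcal/mol to +1.9 kcal/mol: this step lies inside that span. The class moves by -0.8 kcal/mol in the median, by less than its allowance; on a single step the median may help or not; for a next step of this class computed alike, add the class's median to its barrier at B3LYP-D3(BJ)/def2-SVP and allow 2.7 kcal/mol either way for the barrier at ωB97M-V/def2-TZVP: of the steps counted, eight of ten or more bear that out. If nothing is added, this step's barrier at B3LYP-D3(BJ)/def2-SVP is 1.2 kcal/mol off the one at ωB97M-V/def2-TZVP; adding the median gives 70.2 kcal/mol and leaves 0.4 kcal/mol: within the allowance. This step belongs to the 223 steps counted.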